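The four-membered ring of `COC(=O)c1ccc([N:5]2[CH2:7][CH2:6][C:1]2=O)cc1` holds N5, C1, C6 and C7. C1 is the carbonyl carbon, bonded to N5 and C6, and the amide link of the ring runs through C1 and N5. N5 carries a benzene ring, and the methyl ester group stands on that ring across from N5. C6 and C7 are plain methylene carbons, each with two hydrogens and no other group.

What has to change on the way through `COC(=O)c1ccc([N:5]2[CH2:7][CH2:6][C:1]2=O)cc1>>COC(=O)c1ccc([N:5]=[C:1]=O)cc1.[CH2:7]=[CH2:6]`? C6-C1 breaks and C7-N5 breaks. C6-C7 rises to a double bond, and N5-C1 rises to a double bond. Which atoms end up joined? C6 and C7 leave as one molecule, `C=C`, while N5 and C1 stay in the other, `COC(=O)c1ccc(N=C=O)cc1`, with the aryl group and the carbonyl oxygen.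

As drawn, from left to right, this step is a [2+2] cycloreversion of a beta-lactam to an alkene and an isocyanate.

Where does the saddle point of this step come from? It and the minima on both sides were optimised at B3LYP-D3(BJ)/def2-SVP in the gas phase, and each other level here is a single point on those geometries.

Two questions remain open for this saddle point. What does each of the other levels do to the barrier, and how high is the barrier at each of them? What follows is electronic energy at B3LYP-D3(BJ)/def2-SVP in the gas phase wherever nothing else is named, with each barrier counted from the reactant at its lowest located minimum.

Take the shifts in turn, beginning with a level that keeps the basis set. Here, in electronic energy in the gas phase, the change from B3LYP-D3(BJ)/def2-SVP to B3LYP/def2-SVP//B3LYP-D3(BJ)/def2-SVP moves the barrier, counted from the reactant at its lowest located minimum, by 0.3 kcal/mol, which counts as about the same. With the basis set as the one thing changed, in electronic energy in the gas phase, the change from B3LYP-D3(BJ)/def2-SVP to B3LYP-D3(BJ)/6-31G(d)//B3LYP-D3(BJ)/def2-SVP lowers the barrier, counted from the reactant at its lowest located minimum, by 2.1 kcal/mol. With a different functional on the same basis set, in electronic energy in the gas phase, the change from B3LYP-D3(BJ)/def2-SVP to ωB97X-D/def2-SVP//B3LYP-D3(BJ)/def2-SVP raises the barrier, counted from the reactant at its lowest located minimum, by 9.1 kcal/mol.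

How high, then, does the barrier stand at each level? The barrier in electronic energy above the reactant at its lowest located minimum in the gas phase, always with the saddle point and the minima on both sides as optimised at B3LYP-D3(BJ)/def2-SVP, comes to 58.5 kcal/mol at B3LYP-D3(BJ)/def2-SVP, 58.2 kcal/mol at B3LYP/def2-SVP, 56.4 kcal/mol at B3LYP-D3(BJ)/6-31G(d) and 67.7 kcal/mol at ωB97X-D/def2-SVP.

That leaves the two sides of the step, with the beta-lactam on one side and its two products, apart from each other, on the other. How do these two sides stand at the same levels? The calculation arrives at a reaction energy in electronic energy between the separate, relaxed molecules of the two sides at B3LYP-D3(BJ)/def2-SVP in the gas phase that comes to 21.6 kcal/mol. Next stands a reaction energy in electronic energy between the separate, relaxed molecules of the two sides at B3LYP/def2-SVP//B3LYP-D3(BJ)/def2-SVP in the gas phase that comes to 16.6 kcal/mol. Then comes a reaction energy in electronic energy between the separate, relaxed molecules of the two sides at B3LYP-D3(BJ)/6-31G(d)//B3LYP-D3(BJ)/def2-SVP in the gas phase that comes to 22.6 kcal/mol. Finally there is a reaction energy in electronic energy between the separate, relaxed molecules of the two sides at ωB97X-D/def2-SVP//B3LYP-D3(BJ)/def2-SVP in the gas phase that comes to 27.6 kcal/mol. Outside that comparison, ωB97M-V/def2-TZVP, which benchmarks usually find more accurate, gives this step a barrier of 60.8 kcal/mol and a reaction energy of +21.2 kcal/mol on the same geometries.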